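`C[N+:4](=[CH2:3])[C-:1](C#N)[CH:5]=[C:6](C)[CH3:10]`

One group on one carbon is the whole difference between today's two molecules: C1 carries a cyano group in `C=[N+](C)[C-](C#N)C=C(C)C` and an ethyl group in `C=[N+](C)[C-](C=C(C)C)CC`. Now read the reaction of the cyano member with its labels: `C[N+:4](=[CH2:3])[C-:1](C#N)[CH:5]=[C:6](C)[CH3:10]>>C[N:4]([CH3:3])/[C:1](C#N)=[CH:5]\[C:6](C)=[CH2:10]`. What moves? H10 leaves C10 and lands on C3: H10-C10 breaks and H10-C3 forms, and the ethyl member does the same in its own single step. Around them, C10-C6 rises to a double bond, C6-C5 drops to a single bond, C5-C1 rises to a double bond and N4-C3 drops to a single bond.

Where does the varied group sit in all this? C1 makes no bond to H10 and loses none. On one side C1 is joined to N4, and N4 carries C3, the carbon that receives H10. On the other side you walk from C1 to C5, on to C6, and out to C10, the carbon that hands H10 over. The group therefore stands on the chain between the two ends of the shift, two bonds from C3 and three from C10.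

That leaves you with two open questions. What does the group do to the barrier? And what does each transition state look like?

Start with the energies: the level is ωB97M-V/def2-TZVP//B3LYP-D3(BJ)/def2-SVP in the gas phase, the energies are given in electronic energy and a barrier is counted from the reactant at its lowest located minimum, unless something else is named. Now exchange the group on C1: from the ethyl member to the cyano member the barrier in electronic energy above the reactant at its lowest located minimum at ωB97M-V/def2-TZVP//B3LYP-D3(BJ)/def2-SVP in the gas phase goes up by 6.2 kcal/mol, from 8.2 kcal/mol to 14.4 kcal/mol.

A word on terms as we turn to the transition states: by bond order is meant the Wiberg bond order in the IAO basis, by charge the IAO charge, at B3LYP-D3(BJ)/def2-SVP. The group stands nearest to C3. The bond to ask about next is H10-C3, and then H10-C10. Which of the two has come further in the ethyl member? At the transition state of the ethyl member, H10-C10 and H10-C3 are about equally far along. And in the cyano member? H10-C10 and H10-C3 are about equally far along at the transition state of the cyano member.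

How far has the shift come overall? The mean share of their change in bond order that the two forming and breaking bonds have made at the transition state of the cyano member, 44%, is larger than that at the transition state of the ethyl member, 34%. You can place each saddle point on the path as well: the transition state of the ethyl member is early, and the transition state of the cyano member is central.

Where does the step end? The reaction energy in electronic energy between the reactant and the product, each at its lowest located minimum at ωB97M-V/def2-TZVP//B3LYP-D3(BJ)/def2-SVP in the gas phase for the ethyl member, -25.0 kcal/mol, is lower than that for the cyano member, -15.7 kcal/mol. Lay a second pair of barriers beside the first: the barrier in electronic energy above the reactant at its lowest located minimum at B3LYP-D3(BJ)/def2-SVP in the gas phase for the cyano member, 11.0 kcal/mol, is higher than that for the ethyl member, 5.7 kcal/mol.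

Now look at the carbon that hands over H10. The charge on C10 at the transition state of the cyano member, -0.36 e, is more positive than that at the transition state of the ethyl member, -0.39 e. For the hydrogen in transit and the evenness of the shift, the two members are about the same in the charge on H10 and the synchronicity, all at the transition state. What about the carbon that receives H10? The charge on C3 at the transition state of the ethyl member, -0.32 e, is more negative than that at the transition state of the cyano member, -0.27 e.

Does that charge go along with the barrier here?

In this pair the lower barrier in electronic energy above the reactant at its lowest located minimum at ωB97M-V/def2-TZVP//B3LYP-D3(BJ)/def2-SVP in the gas phase goes with the more negative charge on C3 at the transition state.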